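Which groups sit on the reacting atoms in `C[S@@:7](=[O:4])[S:6][CH:8](C1OCCO1)C1OCCO1>>C[S:7][OH:4].C1COC([C:8](C2OCCO2)=[S:6])O1`? C8 bears H8 and two five-membered rings, each with two oxygens and each joined to C8 through the ring carbon that stands between those oxygens. S7 bears a methyl group and O4, drawn with a double bond, and it is a stereocentre as drawn. S6 stands between S7 and C8 as the only link between the two halves of the molecule. As drawn, from left to right, this step is a syn elimination of a thiosulfinate over five centres, giving a thiocarbonyl compound and a sulfenic acid.

Which atoms exchange partners? H8 sits on C8 in the reactant, and O4 sits at the far end of the chain C8, S6, S7, O4. H8-C8 breaks and H8-O4 forms: the hydrogen passes from carbon to oxygen. S6-S7 breaks in the same step, and the one molecule becomes two. At the saddle point H8, C8, S6, S7 and O4 form a ring of five atoms.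

What is new in the products? In the sulfenic acid `C[S:7][OH:4]`, S7-O4 drops to a single bond and O4 now bears the former H8. S7 is bonded only to the methyl group and O4, and it is a stereocentre no more. In the thiocarbonyl compound `[S:6]=[C:8](C1OCCO1)C1OCCO1`, C8-S6 rises to a double bond. C8 now bears S6 and the two rings, and S6 is bonded to C8 alone.

Electronic energies in the gas phase, barriers from the reactant at its lowest located minimum; both levels on geometries from B3LYP-D3(BJ)/def2-SVP. At M06-2X/def2-TZVP this step's barrier is 25.6 kcal/mol, at ωB97M-V/def2-TZVP 27.1 kcal/mol: a move by +1.5 kcal/mol. Computed alike, 96 steps of its class show a median move of +2.1 kcal/mol; the middle eight tenths reach from +1.8 kcal/mol to +2.2 kcal/mol: this step lies under the lower end of that span. The class's median added to the barrier at M06-2X/def2-TZVP estimates the barrier at ωB97M-V/def2-TZVP for a next step computed alike, 0.3 kcal/mol being the allowance: of the steps counted, eight of ten or more bear that out. The bare distance between this step's two barriers is 1.5 kcal/mol; adding the median gives 27.7 kcal/mol and leaves 0.6 kcal/mol: outside the allowance. None of the 96 steps counted is this step.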